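We start at the board with `O=C(C(F)(F)F)[C:4]1=[CH:2][CH2:3][S:6][CH:7]=[CH:1]1>>O=C(C(F)(F)F)/[C:4]([CH:2]=[CH2:3])=[CH:1]/[CH:7]=[S:6]`. On the left the trifluoroacetyl group sits on C4, and C4 is joined to C2 and C1 in the ring. C3 is the one saturated ring carbon, a methylene group with S6 on one side and C2 on the other. S6 is also bonded to C7, which carries a hydrogen and is joined to C1. One bond is marked to break, S6-C3. Reading the right-hand side, C3-C2 rises to a double bond, S6-C7 rises to a double bond and C4-C1 rises to a double bond, while C2-C4 drops to a single bond and C1-C7 drops to a single bond.

The step drawn here, read from left to right, is a six-electron ring opening of a 2H-thiopyran, in which the bond from sulfur to the saturated ring carbon breaks, to an open-chain thiocarbonyl compound with a cis middle double bond.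

The forecaster reasoned that six electrons would move in a cycle through a single transition state. The forecaster reasoned that no group would be transferred and that no intermediate could form, so the path should run in one stage. The forecaster judged the carbon-sulfur double bond of the product to be weak, so the opening should be clearly uphill. A step uphill in energy would have a transition state resembling the product, so it should be late. The forecaster pictured S6-C3 as long there, with S6-C7 and C3-C2 on their way to double bonds. The forecaster reasoned that the sulfur ring should open with a barrier somewhat above that of its oxygen analogue, since the product would be less stable and the sulfur orbitals would overlap less well.

Now we turn to the calculation. The level is B3LYP-D3(BJ)/def2-SVP in the gas phase, the energies are given in electronic energy and a barrier is counted from the minimum at the reactant end of the path, unless something else is named. Charges are IAO charges and bond orders are Wiberg bond orders in the IAO basis.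

We walk the path from the ring and keep the marker on S6-C3: 5% into the stretch of the path in which the bonds change, the electronic energy at B3LYP-D3(BJ)/def2-SVP in the gas phase stands at 7.7 kcal/mol above the minimum at the reactant end of the path; S6-C3 is 2.02 Å long (bond order 0.92). Where along the stretch does S6-C3 reach the midpoint of its change? S6-C3 has made half of its change by 47% of the stretch of the path in which the bonds change. Where does the transition state lie? The transition state lies at 71% of that stretch. There we return to S6-C3: 71% into the stretch of the path in which the bonds change, the electronic energy at B3LYP-D3(BJ)/def2-SVP in the gas phase stands at 26.5 kcal/mol above the minimum at the reactant end of the path; S6-C3 is 2.67 Å long (bond order 0.26). For the step as a whole the calculation finds a reaction energy of 25.1 kcal/mol between the minima at the two ends of the path, in electronic energy at B3LYP-D3(BJ)/def2-SVP in the gas phase.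

How far has the bond change come at that saddle point? The blind forecast that the transition state would be late holds: judged by how far the bond change has come at the transition state, 80% (under 40% early, over 60% late), the transition state is late; the per cent of the stretch says where it lies on the way, which is another measure. And how many stages does the path have? The blind forecast that the path would run in one stage holds: the path runs in one stage.

How high is the climb? The calculation gives a barrier that comes to 34.6 kcal/mol above the minimum at the reactant end of the path, in electronic energy at ωB97M-V/def2-TZVP//B3LYP-D3(BJ)/def2-SVP in the gas phase. Beside it stands a barrier that comes to 26.5 kcal/mol above the minimum at the reactant end of the path, in electronic energy at B3LYP-D3(BJ)/def2-SVP in the gas phase. The blind forecast of 31.0 kcal/mol for the barrier in electronic energy above the minimum at the reactant end of the path at B3LYP-D3(BJ)/def2-SVP in the gas phase proved 4.5 kcal/mol too high.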